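At the reactant end of the path stand two partners: the neutral sulfide `C[S:1]Cc1ccoc1` and the cation `C[S+:3](C)[CH3:9]`. In the labelled drawing the sulfur of the sulfide is S1, and it carries a methyl group and a methylene group. That methylene group is attached to a five-membered ring with one oxygen atom. The cation has its formal positive charge on S3, which bears three methyl groups, and the carbon of one of them is labelled C9. The three methyl groups are identical as drawn; the label marks the one that travels.

The step as drawn is `C[S:1]Cc1ccoc1.C[S+:3](C)[CH3:9]>>C[S@+:1](Cc1ccoc1)[CH3:9].C[S:3]C`. As drawn, from left to right, this step is a bimolecular transfer of an alkyl group from an onium salt to a sulfide. Two bonds are involved: S1-C9 forms and C9-S3 breaks. Every other bond of the two partners stays as drawn. On the right-hand side stands the cation `C[S+:1]([CH3:9])Cc1ccoc1`, in which S1 has the formal positive charge and three carbon groups: the original methyl group, the methylene group and C9. Beside it stands the neutral sulfide `C[S:3]C`, in which S3 keeps its two other methyl groups. The formal charge thus passes from S3 to S1.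

The drawing leaves open where the transition state lies on the path, how high it stands and how far the bond changes have come there. Energies and bond orders are needed from here on. Unless something else is named, an energy here is an electronic energy at B3LYP-D3(BJ)/ma-def2-SVP (with p functions on hydrogen) in a conductor-like polarizable continuum model of acetonitrile, and a barrier is counted from the complex of the two partners; the geometries were optimised in that medium too. For the changing bonds, the bond orders are of Wiberg's kind, in the IAO basis. In the calculation, the path runs in one stage.

The atoms to look at are S1, C9 and S3. 3% into the stretch of the path in which the bonds change, the electronic energy at B3LYP-D3(BJ)/ma-def2-SVP (with p functions on hydrogen) in a conductor-like polarizable continuum model of acetonitrile stands at 6.3 kcal/mol above the complex of the two partners; S1-C9 is 2.81 Å long (bond order 0.06), C9-S3 is 1.91 Å long (0.91).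

Where does the transition state lie? The transition state lies at 50% of the stretch of the path in which the bonds change. What do S1-C9 and C9-S3 look like at that place? 50% into the stretch of the path in which the bonds change, the electronic energy at B3LYP-D3(BJ)/ma-def2-SVP (with p functions on hydrogen) in a conductor-like polarizable continuum model of acetonitrile stands at 21.3 kcal/mol above the complex of the two partners; S1-C9 is 2.36 Å long (bond order 0.46), C9-S3 is 2.38 Å long (0.45). How far have the bond changes come there? Judged by how far the bond changes have come at the transition state, 50% on average (under 40% early, over 60% late), the transition state is central; the per cent of the stretch says where it lies on the way, which is another measure. How high is the climb? The calculation puts it at a 21.3 kcal/mol barrier in electronic energy above the complex of the two partners at B3LYP-D3(BJ)/ma-def2-SVP (with p functions on hydrogen) in a conductor-like polarizable continuum model of acetonitrile. Beside it stands a 28.1 kcal/mol barrier in electronic energy above the complex of the two partners at ωB97M-V/def2-TZVP//B3LYP-D3(BJ)/ma-def2-SVP (with p functions on hydrogen) in a conductor-like polarizable continuum model of acetonitrile.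

Beyond the transition state, the atoms to look at are again S1, C9 and S3. 96% into the stretch of the path in which the bonds change, the electronic energy at B3LYP-D3(BJ)/ma-def2-SVP (with p functions on hydrogen) in a conductor-like polarizable continuum model of acetonitrile stands at 6.8 kcal/mol above the complex of the two partners; S1-C9 is 1.90 Å long (bond order 0.92), C9-S3 is 2.83 Å long (0.06). The point at 96% of that stretch is not the path's end: its energy stands 8.3 kcal/mol above the minimum at the product end of the path. The calculation gives a reaction energy of -1.5 kcal/mol in electronic energy between the minima at the two ends of the path at B3LYP-D3(BJ)/ma-def2-SVP (with p functions on hydrogen) in a conductor-like polarizable continuum model of acetonitrile.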